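I begin with the groups on the reacting atoms in `C[C:3](C)=[S+:2][O-:8].c1cc([C:5]#[CH:7])co1>>C[C:3]1(C)[S:2][O:8][CH:7]=[C:5]1c1ccoc1`. Two methyl groups sit on C3. S2 stands between C3 and O8, with the positive charge drawn on S2 and the negative charge drawn on O8. C5 bears the furan ring. C7 is the end of the alkyne and carries one hydrogen.

As drawn, from left to right, this step is a 1,3-dipolar cycloaddition of a sulfine (a thiocarbonyl oxide) to an alkyne.

Partner A is `C[C:3](C)=[S+:2][O-:8]`, which bears S2, C3 and O8, and partner B is `[CH:7]#[C:5]c1ccoc1`, which bears C5 and C7.

Now I commit to the bonds. C3-C5 forms. O8-C7 forms. C3-S2 drops to a single bond. The triple bond between C5 and C7 is drawn double in the product. The new ring holds five atoms: C3, S2, O8, C7 and C5.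

Next I ask what one would expect from these structures alone. The forecaster reasoned that a sulfine would be a weak dipole. It expected the frontier orbitals to be poorly matched to an unactivated alkyne. The forecaster thought the furyl group would give little push or pull. The forecaster concluded that this poor match should set the height of the barrier.

Then the two ends of the dipole. The forecaster reasoned that the two methyl groups on C3 would hamper the approach of the furyl-bearing C5. It reasoned that O8 would be the most nucleophilic end of the dipole. The forecaster expected C7 to have the larger acceptor coefficient. The forecaster concluded that O8-C7 would be further along than C3-C5 at the transition state. It expected C3-C5 to be still long there and O8-C7 to be clearly shorter.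

Now the saddle point. The optimised structure has lengths of 2.44 Å for C3-C5 and 1.93 Å for O8-C7 at the transition state. For scale I take a C3-C5 distance of 1.53 Å at the product end of the path and an O8-C7 distance of 1.35 Å.

The blind forecast of 2.35 Å for C3-C5 at the transition state is 0.09 Å shorter than the calculated value and counts as a hit. On the oxygen side, the forecast of 2.10 Å for O8-C7 is 0.17 Å longer than the calculated value.

How far has each forming bond come? The bond orders are of Wiberg's kind, in the IAO basis and the charges are IAO charges, at B3LYP-D3(BJ)/def2-SVP. C3-C5 has covered 26% of the way to its product bond order at the transition state, and O8-C7 has covered 38% of the way to its product bond order. The bond order of O8-C7 at the transition state, 0.42, is larger than that of C3-C5, 0.26.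

The blind forecast that O8-C7 would be further along than C3-C5 at the transition state has the numbers leaning for it: they put O8-C7 ahead, though not by enough on every measure for a firm call.

I check the bonds already present. The saddle point carries a C3-S2 bond order of 1.32 at the transition state, a C5-C7 bond order of 2.39 and an S2-O8 bond order of 1.09.

Where does this point lie on the path? The two forming bonds have made 32% of their change in bond order on average. The transition state is early. Along the path the bonds change in one stage.

How high is the climb? For the energies, the level is PBE0-D3(BJ)/def2-TZVP//B3LYP-D3(BJ)/def2-SVP in the gas phase and the energies are given in electronic energy, unless something else is named; a barrier is counted from the complex of the two partners. The calculation gives a barrier in electronic energy above the complex of the two partners at PBE0-D3(BJ)/def2-TZVP//B3LYP-D3(BJ)/def2-SVP in the gas phase that comes to 26.3 kcal/mol.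

The blind forecast of 23.0 kcal/mol for the barrier in electronic energy above the complex of the two partners at PBE0-D3(BJ)/def2-TZVP//B3LYP-D3(BJ)/def2-SVP in the gas phase lies 3.3 kcal/mol under the calculated value.

What does it cost to bend each partner into shape? The 14.7 kcal/mol of electronic energy to distort partner A, the 10.9 kcal/mol of electronic energy to distort partner B and the electronic interaction energy of -11.7 kcal/mol between them add up to the barrier of 13.9 kcal/mol in electronic energy above the separated molecules at B3LYP-D3(BJ)/def2-SVP in the gas phase.

Where does the step end? The path closes with a -41.9 kcal/mol reaction energy in electronic energy between the minima at the two ends of the path at PBE0-D3(BJ)/def2-TZVP//B3LYP-D3(BJ)/def2-SVP in the gas phase.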